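The forecaster had the two drawn structures, the list of bonds that change, and the method and medium to be used. It had no energy, no distance and no optimised geometry. The starting material is `Cn1ccc(N)c1`, a five-membered ring with a methyl group on the ring nitrogen and an amino group on one of the ring carbons. With the reacting atoms marked it reads `Cn1cc([NH2:6])[cH:9]c1`. C9 is the ring carbon next to the carbon that bears the amino nitrogen N6, and H9 is the hydrogen on C9. In the product, `CN1C=[C:9]=C([NH3+:6])[CH-]1`, the former H9 sits on N6. As drawn, N6 then carries a positive formal charge, a ring carbon carries a negative one, and C9 has a double bond on either side. Two bonds are involved: C9-H9 breaks and N6-H9 forms.

The forecaster reasoned that the hydrogen has to cross between neighbouring positions through a cramped bridging arrangement with poor overlap on both sides. It reasoned that no outside acid or base is at hand to carry the proton across. To the forecaster, the product looked costly as well: it thought that the ring would give up its cyclic stabilisation, that cumulated double bonds in a small ring would be a heavy burden, and that separated charges would add to the bill. The forecaster judged that the help available from the amino lone pair and from the ring nitrogen would be small against these costs. From an expensive shift and an expensive product it expected a very high barrier. It also expected a transition state that looks like the product, with the bond from H9 to carbon considerably stretched and the bond from H9 to nitrogen close to complete, so that H9 should stand closer to N6 than to C9.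

Now to the geometry along the path. The optimised starting structure has C9-H9 at 1.09 Å at the reactant end of the path, and the other end has N6-H9 at 1.05 Å at the product end of the path. At the saddle point the calculation places N6-H9 at 1.21 Å at the transition state. On this distance, the forecast of 1.27 Å for N6-H9 was 0.06 Å too long, which counts as a hit. The bond on the carbon side comes out as C9-H9 at 1.68 Å. The forecast of 1.40 Å for C9-H9 was 0.28 Å too short.

Lengths are one way of asking how far the hydrogen has moved, and bond orders are another. A word on definitions: the bond orders are of Wiberg's kind, in the IAO basis and the charges are IAO charges, at B3LYP-D3(BJ)/def2-SVP. The saddle point shows N6-H9 with a bond order of 0.54 at the transition state and C9-H9 with a bond order of 0.35. Set against the whole change of each bond, N6-H9 stands at 68% of its change in bond order, and C9-H9 stands at 70% of its change in bond order. As for where the saddle point lies on the path, the blind forecast that the transition state would be late holds: the saddle point is late.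

What remains is the height of the climb. For the energies, what follows is electronic energy at ωB97M-V/def2-TZVP on geometries from B3LYP-D3(BJ)/def2-SVP in the gas phase wherever nothing else is named, with each barrier counted from the minimum at the reactant end of the path. The product end of the path lies at a 75.7 kcal/mol reaction energy in electronic energy between the minima at the two ends of the path at ωB97M-V/def2-TZVP//B3LYP-D3(BJ)/def2-SVP in the gas phase. For the hydrogen shift itself the computed result is an 81.7 kcal/mol barrier in electronic energy above the minimum at the reactant end of the path at ωB97M-V/def2-TZVP//B3LYP-D3(BJ)/def2-SVP in the gas phase. Regarding that figure, the blind forecast of 78.0 kcal/mol for the barrier in electronic energy above the minimum at the reactant end of the path at ωB97M-V/def2-TZVP//B3LYP-D3(BJ)/def2-SVP in the gas phase was 3.7 kcal/mol too low.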